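A: Take the step as drawn: `C[S:9][O:8][C:2]1([C:3]#[C:1]C2OCCO2)CCC1>>C[S@@:9](=[O:8])[C:1](C1OCCO1)=[C:3]=[C:2]1CCC1`. On the left, O8 links S9, which carries a methyl group, to C2, a carbon of a four-membered ring. C2 also carries the alkyne, with C3 bonded to it and C1 at the other end. C1 bears a five-membered ring holding two oxygen atoms.

B: What do you call it?

A: The step drawn here, read from left to right, is a [2,3]-sigmatropic rearrangement of a propargylic sulfenate to an allenyl sulfoxide.

B: Which bonds change?

A: C1-S9 forms and C2-O8 breaks. C3-C2 rises to a double bond, and so does O8-S9. C1-C3 goes from a triple to a double bond. At the transition state the reacting atoms form a ring of five atoms.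

B: How high is the barrier, then? And which number do we mean, when one saddle point can be quoted in several ways?

A: Fix the terms of the comparison. Here the level is ωB97M-V/def2-TZVP//B3LYP-D3(BJ)/def2-SVP in the gas phase, energies are told in electronic energy and a barrier is measured from the reactant at its lowest located minimum, save where something else is named. For this saddle point the calculation gives an 18.0 kcal/mol barrier at ωB97M-V/def2-TZVP//B3LYP-D3(BJ)/def2-SVP in the gas phase, in electronic energy, above the reactant at its lowest located minimum.

B: Where does zero-point energy put it?

A: That kind of energy gives a 16.7 kcal/mol barrier at ωB97M-V/def2-TZVP//B3LYP-D3(BJ)/def2-SVP in the gas phase, in electronic energy with zero-point energy, above the reactant at its lowest located minimum.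

B: And enthalpy?

A: The climb comes out as a 16.3 kcal/mol barrier at ωB97M-V/def2-TZVP//B3LYP-D3(BJ)/def2-SVP in the gas phase, in enthalpy, above the reactant at its lowest located minimum.

B: Free energy?

A: With every vibration harmonic, the step has a 17.5 kcal/mol barrier at ωB97M-V/def2-TZVP//B3LYP-D3(BJ)/def2-SVP in the gas phase, in free energy (harmonic, 1 atm), above the reactant at its lowest located minimum.

B: What happens with the soft vibrations treated differently?

A: In the treatment of low modes after Grimme, each vibration's entropy lies between that of a harmonic oscillator and that of a free rotor, the softer the vibration the closer to the rotor, while zero-point energy and enthalpy stay harmonic. This treatment yields a 17.2 kcal/mol barrier at ωB97M-V/def2-TZVP//B3LYP-D3(BJ)/def2-SVP in the gas phase, in free energy (low modes after Grimme, 1 atm), above the reactant at its lowest located minimum.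

B: And the other standard state?

A: The harmonic treatment there yields a 17.5 kcal/mol barrier at ωB97M-V/def2-TZVP//B3LYP-D3(BJ)/def2-SVP in the gas phase, in free energy (harmonic, 1 M), above the reactant at its lowest located minimum. The low-mode treatment yields a 17.2 kcal/mol barrier at ωB97M-V/def2-TZVP//B3LYP-D3(BJ)/def2-SVP in the gas phase, in free energy (low modes after Grimme, 1 M), above the reactant at its lowest located minimum.

B: What do other levels say on the same geometries?

A: One set of structures, the saddle point and the minima on both sides as optimised at B3LYP-D3(BJ)/def2-SVP, gives a barrier in electronic energy above the reactant at its lowest located minimum in the gas phase of 19.9 kcal/mol at B3LYP-D3(BJ)/def2-SVP, 18.4 kcal/mol at B3LYP-D3(BJ)/6-31G(d), 21.1 kcal/mol at M06-2X/def2-TZVP, 18.4 kcal/mol at ωB97X-D/def2-TZVP and 18.0 kcal/mol at ωB97M-V/def2-TZVP.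

B: How does each compare with the level of the geometries?

A: Set against B3LYP-D3(BJ)/def2-SVP, B3LYP-D3(BJ)/6-31G(d)//B3LYP-D3(BJ)/def2-SVP lowers the barrier, counted from the reactant at its lowest located minimum, by 1.5 kcal/mol; both barriers are in electronic energy in the gas phase. Set against B3LYP-D3(BJ)/def2-SVP, M06-2X/def2-TZVP//B3LYP-D3(BJ)/def2-SVP raises the barrier, counted from the reactant at its lowest located minimum, by 1.2 kcal/mol; both barriers are in electronic energy in the gas phase. Set against B3LYP-D3(BJ)/def2-SVP, ωB97X-D/def2-TZVP//B3LYP-D3(BJ)/def2-SVP lowers the barrier, counted from the reactant at its lowest located minimum, by 1.5 kcal/mol; both barriers are in electronic energy in the gas phase.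

B: Where does the step lead?

A: The step has a -0.9 kcal/mol reaction energy at ωB97M-V/def2-TZVP//B3LYP-D3(BJ)/def2-SVP in the gas phase, in electronic energy, between the minima at the two ends of the path. It also has a 6.7 kcal/mol reaction energy at B3LYP-D3(BJ)/def2-SVP in the gas phase, in electronic energy, between the minima at the two ends of the path.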